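`CC(=O)OC[S@:6]([CH2:3][CH:4]=[CH2:1])=[O:2]`

I begin with the ring. Five atoms carry the change: S6, O2, C1, C4 and C3. I walk around it. O2 is bonded to S6, S6 to C3, C3 to C4, C4 to C1, and the gap from C1 back to O2 closes the loop.

Here is the step as drawn: `CC(=O)OC[S@:6]([CH2:3][CH:4]=[CH2:1])=[O:2]>>CC(=O)OC[S:6][O:2][CH2:1][CH:4]=[CH2:3]`. As drawn, from left to right, this step is a [2,3]-sigmatropic rearrangement of an allylic sulfoxide or selenoxide (the Mislow-Evans type).

Now I read the two sides. On the left, S6 bears O2 by a double bond, the three-carbon chain through C3, and a methylene that leads on to the ester group. C1 is the terminal alkene carbon, double-bonded to C4. On the right, S6 keeps the methylene and O2, and the chain hangs from O2 through C1. Its double bond now joins C4 and C3. C3 ends as the alkene terminus. C1 ends as a saturated carbon on O2.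

So I list the changes. C1-O2 forms. C3-S6 breaks. C4-C3 rises to a double bond. C1-C4 drops to a single bond. S6-O2 drops to a single bond. The ester group and its methylene stand outside the ring. I leave them aside and commit to that list.

Two conventions, and then I walk the path. The level is B3LYP-D3(BJ)/def2-SVP in the gas phase and the energies are given in electronic energy, unless something else is named; a barrier is counted from the minimum at the reactant end of the path. Charges are IAO charges and bond orders are Wiberg bond orders in the IAO basis.

The bonds I watch are C1-O2 and C3-S6. At 1% of the stretch of the path in which the bonds change the electronic energy at B3LYP-D3(BJ)/def2-SVP in the gas phase is 3.9 kcal/mol above the minimum at the reactant end of the path, with C1-O2 at 2.66 Å (bond order 0.06), C3-S6 at 1.96 Å (0.74).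

Where does the transition state lie? The transition state lies at 50% of the stretch of the path in which the bonds change. Judged by how far the bond changes have come at the transition state, 45% on average (under 40% early, over 60% late), the transition state is central; the per cent of the stretch says where it lies on the way, which is another measure.

I need the height of that saddle point. The calculation gives a barrier in electronic energy above the minimum at the reactant end of the path at B3LYP-D3(BJ)/def2-SVP in the gas phase that comes to 13.1 kcal/mol. Beside it stands a barrier in electronic energy above the minimum at the reactant end of the path at ωB97M-V/def2-TZVP//B3LYP-D3(BJ)/def2-SVP in the gas phase that comes to 25.0 kcal/mol.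

Which of the two bonds has come further at the transition state? At the transition state, C1-O2 is less advanced than C3-S6.

Do C1-O2 and C3-S6 change together or one after the other? Along the path C1-O2 lags behind C3-S6. Along the path the bonds change in one stage.

And where does each one reach its midpoint? C3-S6 is half changed at 45% of the stretch of the path in which the bonds change, and C1-O2 is half changed at 62% of that stretch.

I turn back to C1-O2 and C3-S6 on the other side of the saddle point. At 75% of the stretch of the path in which the bonds change the electronic energy at B3LYP-D3(BJ)/def2-SVP in the gas phase is 7.7 kcal/mol above the minimum at the reactant end of the path, with C1-O2 at 1.75 Å (bond order 0.67), C3-S6 at 2.66 Å (0.15). The point at 75% of that stretch is not the path's end: its energy stands 20.3 kcal/mol above the minimum at the product end of the path. The step has a -12.6 kcal/mol reaction energy in electronic energy between the minima at the two ends of the path at B3LYP-D3(BJ)/def2-SVP in the gas phase. A basis as small as def2-SVP describes oxidised sulfur poorly. On the same geometries the more reliable ωB97M-V/def2-TZVP gives this step a reaction energy of -2.8 kcal/mol. By experiment, the equilibrium between an allylic sulfoxide and its sulfenate usually lies on the side of the sulfoxide.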